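A: What stands at the reacting atoms of this step, and what is each molecule on the two sides?

B: Begin with the drawing: `CC(=O)OC[C:7](COC/[CH:1]=[CH:4]/[CH:9]=[CH2:3])=[CH2:8]>>CC(=O)OC[C@@:7]12COC[C@@H:1]1[CH:4]=[CH:9][CH2:3][CH2:8]2`. As drawn, from left to right, this step is an intramolecular Diels-Alder reaction. C7 bears an acetoxymethyl group, a methylene group bonded to the oxygen of an acetate ester, and it is double-bonded to C8, a terminal methylene carbon. C1 bears one hydrogen and a methylene group bonded to an ether oxygen, and a second methylene group joins that oxygen to C7. C3 is a terminal methylene carbon, and C4 and C9 each carry one hydrogen. The reactant is one open chain, with the conjugated diene C1, C4, C9, C3 at one end and the ether link running to the C8-C7 double bond. The product is a bicyclic ether: a six-membered carbocycle is fused to a five-membered ring holding the ether oxygen. Two new bonds stand on the product side, C3-C8 and C1-C7, and the rings share C1-C7. C4-C1 drops to a single bond, C3-C9 drops to a single bond, C8-C7 drops to a single bond, and C9-C4 rises to a double bond. As drawn, C1 and C7 are stereocentres in the product.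

A reaction energy is the difference between the reactant and the product, each at its lowest located minimum; both levels are run on one set of geometries, from B3LYP-D3(BJ)/def2-SVP; all energies are electronic energies in the gas phase. At B3LYP-D3(BJ)/def2-SVP this step's reaction energy is -37.3 kcal/mol; at B3LYP-D3(BJ)/def2-TZVP it is -31.3 kcal/mol; that is a shift of +6.0 kcal/mol. Among the 360 steps counted for this class, the shift has its median at +6.1 kcal/mol; +5.0 kcal/mol to +7.9 kcal/mol holds eight of ten; this step is among those counted and lies inside that span. Given a further step of the class, its reaction energy at B3LYP-D3(BJ)/def2-SVP plus 6.1 kcal/mol stands for the one at B3LYP-D3(BJ)/def2-TZVP; the margin is 1.8 kcal/mol, that span's farthest reach from its median; that margin is on the change of level alone. Applied to this step, the rule turns -37.3 kcal/mol into -31.2 kcal/mol (plus 6.1 kcal/mol); at B3LYP-D3(BJ)/def2-TZVP the calculation gives -31.3 kcal/mol, 0.1 kcal/mol away, inside the margin. With the geometries unchanged, a better level, ωB97M-V/def2-TZVP, gives this step a reaction energy of -40.9 kcal/mol.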